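Which bonds have to be made and broken between the labelled atoms of this reaction, `O=C(C(F)(F)F)[C:4](/[CH:8]=[CH:9]/COC[CH:7]=[CH2:1])=[CH2:3]>>O=C(C(F)(F)F)[C:4]1=[CH:8][C@@H:9]2COC[C@H:7]2[CH2:1][CH2:3]1`, and what barrier does the calculation give for it?

The step drawn here, read from left to right, is an intramolecular Diels-Alder reaction.

Two bonds have to be made: C9-C7 and C3-C1. None breaks outright, and four others change their order. C4-C3 drops to a single bond, C9-C8 drops to a single bond, C7-C1 drops to a single bond, and C8-C4 rises to a double bond.

Now look at the molecule that carries these bonds. The reactant is an open chain with three carbon-carbon double bonds and one ketone. Two of the double bonds, C4-C3 and C9-C8, are joined through C8-C4, and the four carbons C3, C4, C8 and C9 make up the diene. The third double bond, C7-C1, is a terminal alkene at the other end of the chain. C3 is a methylene end. C4 bears the trifluoroacetyl group, and C8 bears one hydrogen. C9 bears one hydrogen and a methylene group, which leads through the ether oxygen and a second methylene group to C7. That three-atom tether links the two atoms that C9-C7 joins. C7 bears one hydrogen, and C1 is a methylene end. The C9-C8 double bond is drawn trans.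

New in the product is a six-membered carbon ring, C4, C8, C9, C7, C1 and C3, fused along C9-C7 to a five-membered ring that holds the ether oxygen. The ring alkene is C8-C4, with the trifluoroacetyl group on C4, while C9 and C7 are drawn as stereocentres.

Barriers from the reactant at its lowest located minimum, in electronic energy, in the gas phase, on geometries optimised at B3LYP-D3(BJ)/def2-SVP. At M06-2X/def2-TZVP this step's barrier is 20.8 kcal/mol, at ωB97M-V/def2-TZVP 21.1 kcal/mol: a move by +0.3 kcal/mol. In its class, 329 steps computed alike, the same change comes to +0.2 kcal/mol in the median and to between -0.2 kcal/mol and +0.7 kcal/mol in eight of ten: this step lies inside that span. The class's median move, +0.2 kcal/mol, is small: what counts on a next step of this class computed alike is the allowance: the barrier at M06-2X/def2-TZVP with the median added came within 0.5 kcal/mol of the barrier at ωB97M-V/def2-TZVP in eight of ten or more of these steps. On this step itself 20.8 kcal/mol with the median added gives 21.0 kcal/mol, 0.1 kcal/mol from the 21.1 kcal/mol at ωB97M-V/def2-TZVP: within that allowance.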